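`COc1ccc([C:3]#[N+:8][CH-:9][C:1](C2CC2)=[O:7])cc1`

Groups at the reacting atoms, read off the drawing: a para-methoxyphenyl ring on C3, a cyclopropyl ring on C1, one hydrogen on C9, all in `COc1ccc([C:3]#[N+:8][CH-:9][C:1](C2CC2)=[O:7])cc1>>COc1ccc(-[c:3]2[n:8][cH:9][c:1](C3CC3)[o:7]2)cc1`. The step drawn here, read from left to right, is a ring closure of a C-acyl nitrile ylide to an oxazole.

Left side first, for my own notes: one open-chain molecule, with the reacting part running C3, N8, C9, C1 and ending at O7. C3-N8 is drawn as a triple bond, N8 has a formal plus charge and C9 a formal minus charge. C1 is a carbonyl carbon, with C1-O7 drawn double, and C9-C1 is drawn single.

Right side: again one molecule, with the same atoms, neutral as drawn. It contains a five-membered ring made of those five chain atoms.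

The new bond is C3-O7, which ties the two ends of the chain to each other and closes the ring. Nothing is gone in the sense of a bond broken: the step as drawn has one bond forming and none breaking. The rest is a reshuffling of bond orders along the chain. C1-O7 drops to a single bond, and O7 is now the ring oxygen. C9-C1 rises to a double bond. C3-N8 is triple on the left and double on the right, taking the localised Kekulé form of the ring.

The aryl-bearing C3 ends up flanked by O7 and N8, and the cyclopropyl-bearing C1 by O7 and C9. The plus on N8 and the minus on C9 are gone on the right side, with both atoms neutral there.

Throughout this class one molecule becomes another; each reaction energy is the difference between the reactant and the product, each at its lowest located minimum: what the product side has, less what the reactant side has; the geometries, the harmonic frequencies and the energies all come from one level, B3LYP-D3(BJ)/def2-SVP in the gas phase; ideal gases, 1 atm for each species, 298.15 K: so the free energies are defined; the entropy term is the step's change of entropy times minus the temperature, and entropy that is lost gives that term a plus sign. The electronic reaction energy of this step, -38.5 kcal/mol, becomes -33.8 kcal/mol in free energy: the correction amounts to +4.7 kcal/mol. Zero-point energy and thermal enthalpy give +1.4 kcal/mol of the correction, the entropy term +3.3 kcal/mol. For the 17,607 computed steps of whatever class in which one molecule becomes another, the largest with 26 non-hydrogen atoms, the middle one of the corrections is +0.1 kcal/mol; four in five stay between -1.6 kcal/mol and +3.1 kcal/mol; for any such step of a class not counted here the rule by the count of molecules lets the electronic reaction energy stand as the estimate; margin 3.0 kcal/mol. +4.0 kcal/mol is the median correction of 54 counted steps of this one class; four in five of them lie from +2.9 kcal/mol to +4.7 kcal/mol; the step told here stands at the upper end of that range. On a further step of the class the estimate of the reaction energy in free energy is its electronic reaction energy plus 4.0 kcal/mol, with a margin of 1.1 kcal/mol, and at least four in five of the counted corrections lie that near the median; the two margins come from how far the corrections scatter; the error of the level itself is in neither. Worked on this step, the rule by the count of molecules keeps -38.5 kcal/mol; the calculation has -33.8 kcal/mol; the two lie 4.7 kcal/mol apart, outside the count's margin of 3.0 kcal/mol. The class's rule, worked likewise: -38.5 kcal/mol plus 4.0 kcal/mol gives -34.5 kcal/mol, and that lies 0.7 kcal/mol from the computed -33.8 kcal/mol, inside the class's margin of 1.1 kcal/mol; here the class's rule comes nearer. For steps of this kind the more reliable ωB97M-V/def2-TZVP puts the electronic reaction energy about 8 kcal/mol lower than B3LYP-D3(BJ)/def2-SVP does, which would make it about -46 kcal/mol for this step.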